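Student: In `C=C(CO)CCC(=C)CO`, what happens bond by bond when the two alkene ends meet, and how high is the climb?

Tutor: Let us start with what the drawing shows. With labels the molecule is `OC[C:6](=[CH2:5])[CH2:3][CH2:4][C:9](CO)=[CH2:2]`. C6 and C9 each carry a hydroxymethyl group, and each is doubly bonded to a terminal methylene carbon, C5 on one side and C2 on the other. Between C6 and C9 runs a chain of two methylene carbons, C3 and C4. The whole change is `OC[C:6](=[CH2:5])[CH2:3][CH2:4][C:9](CO)=[CH2:2]>>OC[C:6]([CH2:5][CH2:2][C:9](CO)=[CH2:4])=[CH2:3]`.

Now read off the bonds. C5-C2 forms between the two terminal methylene carbons. C3-C4 breaks in the middle of the chain. C6-C3 rises to a double bond, and so does C4-C9. C5-C6 drops to a single bond, and C9-C2 does likewise. The product `C=C(CO)CCC(=C)CO` has the same connectivity as the starting molecule, with the roles of the carbons exchanged. The six reacting atoms form a ring of six atoms at the transition state, and the calculation describes its shape as a boat.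

That leaves several things open. How far apart are C5 and C2 when the bonds start to change? Where along the path does the transition state lie? How high is the barrier? Do the bond changes come in one stage or in several?

Two conventions before any numbers. For the bonds, bond orders are Wiberg bond orders in the IAO basis. For the energies, the level is B3LYP-D3(BJ)/def2-SVP in the gas phase and the energies are given in electronic energy, unless something else is named; a barrier is counted from the minimum at the reactant end of the path.

Look at the start of the stretch, and there at the gap between the two methylene ends and at the central bond of the chain: at 3% of the stretch of the path in which the bonds change the electronic energy at B3LYP-D3(BJ)/def2-SVP in the gas phase is 21.1 kcal/mol above the minimum at the reactant end of the path, with C5-C2 at 2.62 Å (bond order 0.04), C3-C4 at 1.67 Å (0.90).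

The next thing to ask is where the top of the path stands. In the calculation, the transition state comes at 47% of the stretch of the path in which the bonds change. Look at the same two distances there: at 47% of the stretch of the path in which the bonds change the electronic energy at B3LYP-D3(BJ)/def2-SVP in the gas phase is 40.8 kcal/mol above the minimum at the reactant end of the path, with C5-C2 at 2.22 Å (bond order 0.40), C3-C4 at 2.19 Å (0.41). As for the character of that point, judged by how far the bond changes have come, the transition state is central.

What about the two sigma bonds taken one at a time? For the new bond, C5-C2 reaches half of its change at 53% of the stretch of the path in which the bonds change. For the old one, C3-C4 reaches half of its change at 42% of that stretch. On the shape of the whole change, along the path the bonds change in one stage.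

Now move on toward the product end and look again at both carbon pairs: at 76% of the stretch of the path in which the bonds change the electronic energy at B3LYP-D3(BJ)/def2-SVP in the gas phase is 29.8 kcal/mol above the minimum at the reactant end of the path, with C5-C2 at 1.87 Å (bond order 0.80), C3-C4 at 2.48 Å (0.10).

That leaves the height of the climb. The path's own top corresponds to a 40.8 kcal/mol barrier in electronic energy above the minimum at the reactant end of the path at B3LYP-D3(BJ)/def2-SVP in the gas phase. A single-point energy on the same geometries yields a 46.5 kcal/mol barrier in electronic energy above the minimum at the reactant end of the path at ωB97M-V/def2-TZVP//B3LYP-D3(BJ)/def2-SVP in the gas phase.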